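How high is the barrier that this ring must cross on leaving its chair? The molecule is this one: `s1c(c(C)nc1NC(=O)[NH:8][C@@H:3]1[CH2:5][N:2]([CH:7]2CCN(CC2)C)[CH2:1][CH2:9][C@H:6]1[CH2:4]N1C[C@H](Cc2ccc(cc2)F)CCC1)C(=O)C`. The moving part is the piperidine ring C3-C5-N2-C1-C9-C6. The ring positions that matter are C3, N2 and C6, each substituted, while C5, C1 and C9 are plain methylene groups. C3 carries the urea nitrogen N8, and the urea leads on to a thiazole ring bearing an acetyl group and a methyl group. N2 carries, through C7, another piperidine ring with a methyl group on its nitrogen. C6 carries the methylene C4, which leads to a third piperidine ring, one with a fluorophenylmethyl group on a ring carbon. No bond forms or breaks: this is a piperidine ring leaving its chair. The substituents named above travel with the ring throughout. Both geometries and energies were obtained with the neural network potential OrbMol v2. N8 on C3 is axial, C7 on N2 is equatorial and C4 on C6 is axial in the starting chair. Whether this chair is the lower of the two was not computed.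

The forecaster read the start as the poorer chair, with N8 and C4 diaxial on adjacent carbons and pointing to opposite faces, and took the ordinary cost for an unsubstituted ring of this kind as the baseline. It judged that the methylene C4 pressed against the axial hydrogens on C5 and C1, that N8 lay over the axial hydrogen on C9, and that leaving the chair would relieve these contacts and trim both the barrier and the end energy. It also saw that the twist-boat moved N8 and C4 from anti towards gauche, which might let the urea hydrogen on N8 reach the basic ring nitrogen carried on C4, a gas-phase attraction that the start could not have. Against this it counted the eclipsing of the C3-C6 bond, which bore substituents at both ends, and the cost of keeping the large group on N2 pseudo-equatorial. It judged that nitrogen inversion at N2 was not needed. It therefore settled on a barrier somewhat below the normal value and a twist-boat only modestly above the start.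

The two minima are a chair and a twist-boat. The measure is gas-phase electronic energy, from the starting form. The computation finds a barrier of 11.0 kcal/mol. One starting conformer lies behind the barrier. The step ends 7.6 kcal/mol above its start, and the twist-boat faces a barrier of 3.4 kcal/mol for the way back. The ring's own coordinates trace the path. The ring's puckering amplitude moves from 0.58 Å through 0.62 Å at the transition state to 0.79 Å. The total of the bond angles around N2 moves from about 340° through 340° at the saddle to about 345°. A turn about N8-C3 comes with the motion. The potential imitates ωB97M-V with def2-TZVPD. Set beside these results, the forecast receives its verdicts. The forecast of 8.0 kcal/mol for the barrier proved 3.0 kcal/mol too low. The guess for the end minus the start, 2.5 kcal/mol, proved 5.1 kcal/mol too low. This is the first leg of a ring inversion; the way on to the other chair was not computed.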